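Groups on the reacting atoms first, as drawn: a cyclopropyl ring on the nitrogen of the nitrone, two hydrogens on its carbon, a dimethylamino group on the nitrile carbon, and nothing further on the nitrile nitrogen: `C1CC1[N+:5](=[CH2:4])[O-:3].CN(C)[C:1]#[N:6]>>CN(C)[C:1]1=[N:6][CH2:4][N:5](C2CC2)[O:3]1`. The step drawn here, read from left to right, is a 1,3-dipolar cycloaddition of a nitrone to a nitrile.

The nitrone `[CH2:4]=[N+:5]([O-:3])C1CC1` brings the three atoms C4, N5 and O3. C4 is a methylene end, double-bonded to N5 and carrying two hydrogens and no other group. N5 bears the formal positive charge and holds the cyclopropyl ring through one ring carbon. O3 is bonded to N5 alone and bears the formal negative charge. The other molecule, `CN(C)[C:1]#[N:6]`, is dimethylcyanamide, uncharged, and its reacting unit is the triple bond N6-C1. C1 is bonded to the amine nitrogen, which bears two methyl groups; N6 is terminal. The methyl groups and the cyclopropyl ring take part in none of the bond changes as drawn.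

Two bonds form between the two molecules: C4-N6 joins the methylene end to the nitrile nitrogen, and O3-C1 joins the oxygen to the nitrile carbon. C4-N5 drops to a single bond. N6-C1 goes from a triple bond to a double bond. N5 and O3 stay joined, drawn with a single line on each side, and the formal charges on them are gone. What is new in `CN(C)[C:1]1=[N:6][CH2:4][N:5](C2CC2)[O:3]1` is an uncharged ring through C1, N6, C4, N5 and O3. C1 now bears the dimethylamino group, O3 and a double bond to N6, and the methylene carbon C4 now sits between N6 and N5.

Gas phase, electronic energies, barriers from the separated molecules; the geometries come from B3LYP-D3(BJ)/def2-SVP. +4.2 kcal/mol: by so much this step's barrier moves from B3LYP-D3(BJ)/def2-SVP, 9.4 kcal/mol, to B3LYP-D3(BJ)/def2-TZVP, 13.6 kcal/mol. Its class, 36 steps computed alike, has a median of +4.7 kcal/mol for that change, with eight of ten from +4.1 kcal/mol to +5.8 kcal/mol: this step lies inside that span. What to allow for on a next step of this class computed alike: 1.1 kcal/mol around the barrier at B3LYP-D3(BJ)/def2-SVP with the class's median added, as in eight of ten or more of these steps. For this step too the sum came within the allowance: 14.1 kcal/mol, 0.5 kcal/mol from its barrier at B3LYP-D3(BJ)/def2-TZVP; with nothing added the two barriers lie 4.2 kcal/mol apart; this step is itself among the 36 steps counted.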